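`C[Si](C)(C)C[C:4]1=[CH:5][CH:9]=[CH:3][CH2:2][S:7]1`

Which bonds have to be made and broken at S7 and C2, and at the ring atoms between them? Read them off the drawing: `C[Si](C)(C)C[C:4]1=[CH:5][CH:9]=[CH:3][CH2:2][S:7]1>>C[Si](C)(C)C[C:4](/[CH:5]=[CH:9]\[CH:3]=[CH2:2])=[S:7]`. The step drawn here, read from left to right, is a six-electron ring opening of a 2H-thiopyran, in which the bond from sulfur to the saturated ring carbon breaks, to an open-chain thiocarbonyl compound with a cis middle double bond. On the left you have a six-membered ring of one sulfur and five carbons. Its double bonds are C5-C4 and C3-C9, and S7 stands between C4 and C2, the ring carbon with two hydrogens. C4 bears the trimethylsilylmethyl group, a methylene carrying a silicon with three methyl groups. And on the right? You have an open chain running S7, C4, C5, C9, C3, C2, with a thiocarbonyl group at one end and a methylene end at the other. What is gone? S7-C2 breaks, and S7 has C4 as its one neighbour. What is new? You will find no fresh pair of heavy atoms joined; the new double bonds lie between atoms that were already neighbours. S7-C4 rises to a double bond. C2-C3 rises to a double bond. C9-C5 rises to a double bond, the cis one in the middle of the chain. C3-C9 drops to a single bond, and C5-C4 drops to a single bond. By reaction energy is meant the difference between the reactant and the product, each at its lowest located minimum; the comparison is of electronic energies in the gas phase; the geometries come from B3LYP-D3(BJ)/def2-SVP and stay the same at both levels. The reaction energy of this step is 11.5 kcal/mol at B3LYP/def2-SVP, 13.1 kcal/mol at B3LYP-D3(BJ)/def2-SVP: a shift of +1.6 kcal/mol. For this class (290 counted steps), shifts run from +1.4 kcal/mol to +4.0 kcal/mol in eight cases of ten, with a median of +2.7 kcal/mol; this step is among those counted and lies inside that span. With a further step of this class in hand, the class's rule gives that step's reaction energy at B3LYP-D3(BJ)/def2-SVP as the one at B3LYP/def2-SVP plus 2.7 kcal/mol, usually to within 1.3 kcal/mol, as far as that span reaches from the median; the margin is on the shift between the two levels alone, not on how accurate either level is. On this step: 11.5 kcal/mol plus 2.7 kcal/mol gives 14.2 kcal/mol, where B3LYP-D3(BJ)/def2-SVP gives 13.1 kcal/mol; the difference, 1.1 kcal/mol, is inside the margin.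

How often such an estimate holds was counted on some computed cases of the class; for further cases it may hold less often.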